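`c1cc([C@@H:1]2[CH:5]=[CH:7][CH2:3][N:6]=[N:2]2)ccn1`

C1-N2 and C3-N6 are the two bonds that have to break in `c1cc([C@@H:1]2[CH:5]=[CH:7][CH2:3][N:6]=[N:2]2)ccn1>>c1cc(/[CH:1]=[CH:5]/[CH:7]=[CH2:3])ccn1.[N:2]#[N:6]`. The step drawn here, read from left to right, is a retro-Diels-Alder loss of dinitrogen from a 3,6-dihydropyridazine to a diene. On the left stands one molecule, a six-membered ring of C1, C5, C7, C3, N6 and N2. The ring holds two double bonds as drawn, C5-C7 and N6-N2. C1 is a stereocentre: it is bonded to N2 and C5 and carries one hydrogen and a pyridine ring, attached through the ring carbon opposite the pyridine nitrogen. C3 is a methylene group between C7 and N6. On the right stand two molecules. One is dinitrogen, in which N2 and N6 are joined by a triple bond. The other is an open chain of four carbons, C1, C5, C7 and C3, with the pyridine ring on C1 at one end and a methylene end at C3. No pair of atoms is newly joined on the product side. C1-C5 rises to a double bond, drawn trans, with the pyridine ring and C7 on opposite sides. C7-C3 rises to a double bond. C5-C7 drops to a single bond. C1 is no stereocentre in the diene. The geometries come from B3LYP-D3(BJ)/def2-SVP and stay the same at both levels; all energies are electronic energies in the gas phase; by reaction energy is meant the difference between the separate, relaxed molecules of the two sides. At B3LYP/def2-SVP this step's reaction energy is -43.0 kcal/mol; at B3LYP-D3(BJ)/def2-SVP it is -37.9 kcal/mol, a shift of +5.1 kcal/mol. Among the 345 steps counted for this class, the shift has a median of +3.9 kcal/mol, eight of ten from +3.3 kcal/mol to +5.6 kcal/mol; this step, one of those counted, lies inside that span. For a further step in this class, the estimate of the reaction energy at B3LYP-D3(BJ)/def2-SVP is the value at B3LYP/def2-SVP plus 3.9 kcal/mol, allowing 1.7 kcal/mol, that span's farthest reach from its median; the margin tells how well the one level can stand in for the other in this class, not how accurate either is. For this step the rule yields -43.0 kcal/mol plus 3.9 kcal/mol, that is -39.1 kcal/mol; the value computed at B3LYP-D3(BJ)/def2-SVP is -37.9 kcal/mol, 1.2 kcal/mol away, inside the margin.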